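`C/[N+:2]([CH2-:5])=[CH:9]/C.Br[C:1]#[CH:7]`

Five atoms make up the ring in which the bonds change: C1, C7, C5, N2 and C9, drawn in `C/[N+:2]([CH2-:5])=[CH:9]/C.Br[C:1]#[CH:7]>>C[N:2]1[CH2:5][CH:7]=[C:1](Br)[C@H:9]1C`. The first molecule is a chain of three atoms, C5, N2 and C9. N2 carries a formal positive charge, a methyl group and a double bond to C9. C9 bears a methyl group and a hydrogen, and C5 is a methylene end with a formal negative charge. The second molecule has two carbons joined by a triple bond: C1 bears the bromine and C7 a hydrogen. Two new bonds form: C9-C1 at the methyl-bearing end of the chain and C5-C7 at the methylene end. In the same step, C1-C7 drops to a double bond and C9-N2 drops to a single bond. The product has a new five-membered ring with nitrogen in it and no formal charges, and C9 is now a stereocentre.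

We have computed 33 reactions of this reaction's class ourselves and counted them into a card (the numbers of one class's reactions, counted together); as drawn, each of them is a 1,3-dipolar cycloaddition of an azomethine ylide to an alkyne; all of them pair an azomethine ylide with a terminal alkyne; the card takes, of each reaction, the path that bonds the substituted carbon of the alkyne to the substituted carbon end of the dipole and takes the dipole in the form with the group on its substituted carbon end trans to its N-methyl group; their size: 8 to 11 non-hydrogen atoms in all. Energies are electronic energies at ωB97M-V/def2-TZVP//B3LYP-D3(BJ)/def2-SVP in the gas phase; a barrier counts from the separated molecules. Half of the card's barriers lie under 1.0 kcal/mol, half over it; the middle eight tenths reach from -1.0 kcal/mol to 3.8 kcal/mol. The card checks itself: one member is left out and estimated by the median of the rest, and so each in turn; the mean miss is 1.9 kcal/mol, and for 58% of the members the estimate comes within two kcal/mol. Left out in its turn, this reaction is given 1.1 kcal/mol. This reaction's own calculation finds a barrier of -0.4 kcal/mol. The minus sign means that the saddle point lies below the separated molecules, which first bind to a complex. This reaction's barrier falls inside the span of eight of ten of the card's barriers. The estimate stands 1.5 kcal/mol too high, which is smaller than the 1.9 kcal/mol that the card errs by on the mean. The card tells the two forming bonds by their length: in each of its reactions the shorter one and the longer one; at the saddle point, eight of ten of the card's reactions show the shorter forming bond (C9-C1 here) at 2.29 Å to 2.53 Å; estimate 2.44 Å, calculation 2.53 Å; eight of ten of the card's reactions show the longer forming bond (C5-C7 here) at 2.52 Å to 2.72 Å; estimate 2.60 Å, calculation 2.71 Å.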